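`C[C:8]1=[CH:1][CH2:10][S:6](=O)(=O)[CH2:5][CH:2]=[C:4]1c1cc(F)cc(F)c1`

Bonds to keep track of, labels as drawn: C10-S6, C5-S6, C10-C1, C8-C4, C2-C5, C1-C8 and C4-C2, all in `C[C:8]1=[CH:1][CH2:10][S:6](=O)(=O)[CH2:5][CH:2]=[C:4]1c1cc(F)cc(F)c1>>C/[C:8]([CH:1]=[CH2:10])=[C:4](\c1cc(F)cc(F)c1)[CH:2]=[CH2:5].O=[S:6]=O`.

The step drawn here, read from left to right, is a cheletropic loss of sulfur dioxide from a 2,7-dihydrothiepine 1,1-dioxide to a hexa-1,3,5-triene whose middle double bond is cis along the chain.

In the triene that forms, the chain runs cis through the middle double bond, so the two other groups on that bond, one of them a methyl group, stand cis to each other; whether the bond is labelled E or Z depends only on the priority ranks of its groups.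

Left side, for my notes: one molecule, a seven-membered ring with one sulfur atom in it and two oxygens on that sulfur. Right side: two molecules, an open carbon chain of six atoms running from C10 to C5, and sulfur dioxide built on S6. S6 sits between the two ring methylene carbons, C10 and C5, and both C10-S6 and C5-S6 break, which opens the ring and frees S6 with its oxygens. On one flank, C10-C1 rises to a double bond and C1-C8 drops to a single bond, with C10 as a terminal methylene. On the other flank, C2-C5 rises to a double bond and C4-C2 drops to a single bond, with C5 as the second terminal methylene. C8-C4, single in the ring, rises to a double bond and is the middle one of the chain. No two atoms that stand unbonded in the ring are joined on the product side. C8 carries the methyl group, and C4 carries a phenyl ring with two fluorine atoms, each meta to C4. C1 and C2 carry one hydrogen each. No atom bears a formal charge on either side.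

The class is one in which one molecule becomes two; everything here is at B3LYP-D3(BJ)/def2-SVP in the gas phase, the geometries and harmonic frequencies too; both reaction energies are differences between the separate, relaxed molecules of the two sides, product side less reactant side; free energies are for ideal gases at 298.15 K, each species at 1 atm.

In electronic energy the reaction energy is 16.1 kcal/mol, in free energy -2.6 kcal/mol: this step's correction comes to -18.7 kcal/mol.

-15.9 kcal/mol is the entropy term by itself: splitting one molecule into two trades vibration for translation and rotation; beside the entropy term stands -2.8 kcal/mol of zero-point energy and thermal enthalpy.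

Across all classes, over 8,144 computed steps in which one molecule becomes two (none larger than 24 non-hydrogen atoms), -15.1 kcal/mol is the median correction, and from -17.1 kcal/mol to -13.3 kcal/mol lie four in five; a step of an unknown class can go by this: take 15.1 kcal/mol off its electronic reaction energy, give or take 2.0 kcal/mol. The margin is too narrow for some kinds of splitting, though, which take off about 18 kcal/mol.

Narrowed to this class (137 counted steps) the median correction is -18.0 kcal/mol and four in five fall between -18.7 kcal/mol and -17.6 kcal/mol; this step lies at the lower end of that range.

For a further step of the class: take 18.0 kcal/mol off its electronic reaction energy to obtain the one in free energy; margin 0.7 kcal/mol, that range's farthest reach from its median; the margins told here describe the correction's spread, not the reaction energy's accuracy.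

This step by the coarser rule: 1.0 kcal/mol, against -2.6 kcal/mol from the calculation, a gap of 3.6 kcal/mol, outside that rule's margin of 2.0 kcal/mol.

The class's rule yields 16.1 kcal/mol less 18.0 kcal/mol, that is -1.9 kcal/mol, and leaves 0.7 kcal/mol to the computed -2.6 kcal/mol: inside the class's margin of 0.7 kcal/mol; of the two the class's rule lands nearer. On the same geometries the more reliable ωB97M-V/def2-TZVP gives this step an electronic reaction energy of +23.6 kcal/mol. In free energy that makes +4.9 kcal/mol, which is uphill, not downhill.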